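In `C[O:6][CH:9](N)/[N:3]=[CH:8]\C>>C[O:6][CH:8](C)/[N:3]=[CH:9]/N` the job is plain to state: C8-O6 has to form and C9-O6 has to break. The methoxy oxygen O6 starts on C9, the carbon that also carries the amino group and N3. Its new home is C8, the carbon that carries the methyl group. The oxygen keeps its own methyl group the whole way. C8-N3 drops to a single bond and C9-N3 rises to a double bond, which leaves the amino group on the new double bond and the methoxy group on the carbon next to the nitrogen.

The calculation locates a saddle point for this shift, and there the reacting atoms O6, C8, N3 and C9 form a ring of four atoms. That saddle point and the minima on both sides were optimised at B3LYP-D3(BJ)/def2-SVP in the gas phase. Every other level named here is a single point on those geometries.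

A chemist planning around this step has three plain questions. How high is the barrier? How far apart do the levels stand for this one saddle point? And what do they give for the energy between the two ends? The convention comes first: the level is B3LYP-D3(BJ)/def2-SVP in the gas phase and the energies are given in electronic energy, unless something else is named; a barrier is counted from the minimum at the reactant end of the path.

For the shift of O6 the optimisation level gives a 43.4 kcal/mol barrier in electronic energy above the minimum at the reactant end of the path at B3LYP-D3(BJ)/def2-SVP in the gas phase. The first single point brings a 43.7 kcal/mol barrier in electronic energy above the minimum at the reactant end of the path at B3LYP/def2-SVP//B3LYP-D3(BJ)/def2-SVP in the gas phase. The next one comes out with a 52.6 kcal/mol barrier in electronic energy above the minimum at the reactant end of the path at M06-2X/def2-TZVP//B3LYP-D3(BJ)/def2-SVP in the gas phase. The remaining one yields a 48.9 kcal/mol barrier in electronic energy above the minimum at the reactant end of the path at ωB97M-V/def2-TZVP//B3LYP-D3(BJ)/def2-SVP in the gas phase.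

Now the two ends of the path, the starting imine and its rearranged partner. The optimisation level has a reaction energy of -10.7 kcal/mol in electronic energy between the minima at the two ends of the path at B3LYP-D3(BJ)/def2-SVP in the gas phase. The first single point brings a reaction energy of -10.8 kcal/mol in electronic energy between the minima at the two ends of the path at B3LYP/def2-SVP//B3LYP-D3(BJ)/def2-SVP in the gas phase. The next one comes out with a reaction energy of -9.9 kcal/mol in electronic energy between the minima at the two ends of the path at M06-2X/def2-TZVP//B3LYP-D3(BJ)/def2-SVP in the gas phase. The remaining one yields a reaction energy of -9.1 kcal/mol in electronic energy between the minima at the two ends of the path at ωB97M-V/def2-TZVP//B3LYP-D3(BJ)/def2-SVP in the gas phase.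

That leaves the differences in the barrier, taken in the same order. The dispersion term comes up first: at B3LYP-D3(BJ)/def2-SVP, in electronic energy, the D3(BJ) dispersion term moves the barrier, counted from the minimum at the reactant end of the path, by 0.3 kcal/mol, which counts as about the same. For the next of the levels, in electronic energy in the gas phase, the change from B3LYP-D3(BJ)/def2-SVP to M06-2X/def2-TZVP//B3LYP-D3(BJ)/def2-SVP raises the barrier, counted from the minimum at the reactant end of the path, by 9.2 kcal/mol. And for the remaining one, in electronic energy in the gas phase, the change from B3LYP-D3(BJ)/def2-SVP to ωB97M-V/def2-TZVP//B3LYP-D3(BJ)/def2-SVP raises the barrier, counted from the minimum at the reactant end of the path, by 5.4 kcal/mol.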